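`C[C@@H:5]1[C:7](=O)[CH:6]=[C:2]1C1CCC1`

What has to be broken, and what has to be made, among C2, C5, C6 and C7? Look at the reaction as drawn: `C[C@@H:5]1[C:7](=O)[CH:6]=[C:2]1C1CCC1>>C/[CH:5]=[C:2](/C1CCC1)[CH:6]=[C:7]=O`. As drawn, from left to right, this step is an electrocyclic ring opening of a cyclobutenone to a vinylketene.

What do you have on the left? A ketone in a four-membered ring, with one double bond in that ring and a cyclobutyl group on the double bond. And on the right? An open chain, with a ketene at one end and a methyl group at the other. Now take the labels. C7-C5 breaks, and that is the one bond you lose; you join no two atoms that were apart. C7-C6 rises to a double bond, C2-C5 rises to a double bond, and C6-C2 drops to a single bond. What sits at these atoms? On the left, C5 is the drawn stereocentre, bearing the methyl group and one hydrogen. C2 bears the cyclobutyl group, and C6 bears one hydrogen. C7 is the carbonyl carbon on the left; on the right it is the ketene carbon, double-bonded to both C6 and its oxygen. In the product, the methyl group is drawn on the same side of C2-C5 as C6, across from the cyclobutyl group.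

Each reaction energy is taken between the reactant and the product, each at its lowest located minimum; both levels are run on one set of geometries, from B3LYP-D3(BJ)/def2-SVP; all energies are electronic energies in the gas phase. The reaction energy of this step is -1.3 kcal/mol at B3LYP-D3(BJ)/def2-SVP, -3.2 kcal/mol at B3LYP-D3(BJ)/def2-TZVP: a shift of -1.9 kcal/mol. Among the 919 steps counted for this class, the median shift is -1.8 kcal/mol, with eight of ten between -2.9 kcal/mol and -0.7 kcal/mol; among those counted, this step lies inside that span. With a further step of this class in hand, take 1.8 kcal/mol off the value at B3LYP-D3(BJ)/def2-SVP, and the result estimates its reaction energy at B3LYP-D3(BJ)/def2-TZVP, give or take 1.1 kcal/mol (how far the span above reaches from its median); the margin tells how well the one level can stand in for the other in this class, not how accurate either is. For this step the rule yields -1.3 kcal/mol less 1.8 kcal/mol, that is -3.1 kcal/mol, where B3LYP-D3(BJ)/def2-TZVP gives -3.2 kcal/mol, 0.1 kcal/mol away, inside the margin.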